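Which bonds have to be made and broken to get from one side to the other of `C[c:2]1nc[cH:1][n:9][n:6]1.c1ccc([C:4]#[CH:8])nc1>>C[c:2]1nc[cH:1][cH:8][c:4]1-c1ccccn1.[N:9]#[N:6]`?

Start with the labels: C2-C4 and C1-C8 are the two new bonds, and C2-N6 and N9-C1 are the two that are lost. As drawn, from left to right, this step is a Diels-Alder reaction of a triazine or pyridazine with an alkyne in which dinitrogen leaves in the same kinetic step. From the saddle point the path followed at this level leads down to the aromatic ring and dinitrogen and passes the bicyclic adduct's geometry without stopping at a minimum.

Now take the molecules one at a time. On the left, `C[c:2]1nc[cH:1][n:9][n:6]1` is a triazine: a six-membered ring of three nitrogens and three carbons. N6 and N9 are neighbours in that ring, and the remaining ring nitrogen carries no label. C2 bears the methyl group, and its ring neighbours are N6 and the unlabelled nitrogen. C1 bears a hydrogen, and its ring neighbours are N9 and an unlabelled ring carbon. C2 and C1 stand opposite each other across the ring.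

The other reactant, `[CH:8]#[C:4]c1ccccn1`, is an alkyne with a triple bond between C4 and C8. C4 carries a pyridine ring, attached through the ring carbon beside that ring's nitrogen, and C8 is the terminal carbon with its one hydrogen.

On the right, `C[c:2]1nc[cH:1][cH:8][c:4]1-c1ccccn1` holds two pyridine rings joined by a carbon-carbon bond. The new ring runs through C2, C4, C8, C1, the unlabelled carbon and the unlabelled nitrogen. In it, the methyl group on C2 and the pyridine ring on C4 stand on neighbouring carbons, and C8 and C1 each bear a hydrogen. The second product, `[N:9]#[N:6]`, is dinitrogen, in which N6 and N9 are joined by a triple bond.

The geometries come from B3LYP-D3(BJ)/def2-SVP and stay the same at both levels; electronic energies in the gas phase are used throughout; by reaction energy is meant the difference between the separate, relaxed molecules of the two sides. At M06-2X/def2-TZVP this step's reaction energy is -98.8 kcal/mol; at ωB97M-V/def2-TZVP it is -99.9 kcal/mol: a shift of -1.1 kcal/mol. Within the class, over 156 counted steps, the shift has its median at -1.3 kcal/mol; -2.0 kcal/mol to -0.8 kcal/mol holds eight of ten; among those counted, this step lies inside that span. For a further step of this class, take 1.3 kcal/mol off its reaction energy at M06-2X/def2-TZVP to estimate the one at ωB97M-V/def2-TZVP; the margin is 0.7 kcal/mol, as far as that span reaches from the median; what the margin covers is the shift's spread among the counted steps, not the error of either level. On this step: -98.8 kcal/mol less 1.3 kcal/mol gives -100.1 kcal/mol; at ωB97M-V/def2-TZVP the calculation gives -99.9 kcal/mol, a gap of 0.2 kcal/mol, inside the margin.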